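In the reactant `O1[C@H]2[C@@H]3[C@H]2[O:2][CH2:9][C@H]13`, C9 is a methylene carbon. It carries the two hydrogens H9a and H9b, it is bonded to the ring oxygen O2, and its remaining bond goes to a ring carbon that bears the other oxygen of the cage. O2 in turn is attached to a carbon of the three-membered carbon ring.

What must change to reach the products? In `O1[C@H]2[C@@H]3[C@H]2[O+:2]=[C-:9][C@H]13` C9 has no hydrogen left, and the second product is `[H][H]`. So C9-H9a breaks, C9-H9b breaks, and H9a-H9b forms, all in the same step. The bond C9-O2, drawn single in the reactant, rises to a double bond in the product, where O2 is drawn with a positive formal charge and C9 with a negative one. The rest of the cage is drawn as it was.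

What do the reacting atoms look like at the saddle point? C9, H9a and H9b form a three-membered ring there, and the changing bond C9-O2 lies outside that ring.

Where do the geometries come from? The saddle point and the minima on both sides of it were optimised at B3LYP-D3(BJ)/def2-SVP in the gas phase. Every other level is a single point on those geometries. As a convention for what comes next, energies are given in electronic energy at B3LYP-D3(BJ)/def2-SVP in the gas phase, unless something else is named, and a barrier is counted from the minimum at the reactant end of the path.

How high is the barrier at the geometry's own level, and what does each of the other levels give? In the calculation, on the geometries optimised at B3LYP-D3(BJ)/def2-SVP, the saddle point's and those of the minima on both sides, the barrier in electronic energy above the minimum at the reactant end of the path in the gas phase comes to 85.5 kcal/mol at B3LYP-D3(BJ)/def2-SVP, 86.2 kcal/mol at B3LYP/def2-SVP, 92.6 kcal/mol at M06-2X/def2-TZVP and 89.9 kcal/mol at ωB97M-V/def2-TZVP.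

What is the energy between the two ends of the path? The geometry's own level yields a 76.4 kcal/mol reaction energy in electronic energy between the minima at the two ends of the path at B3LYP-D3(BJ)/def2-SVP in the gas phase. Leaving out the dispersion term gives a 76.0 kcal/mol reaction energy in electronic energy between the minima at the two ends of the path at B3LYP/def2-SVP//B3LYP-D3(BJ)/def2-SVP in the gas phase. The next single point comes to a 76.4 kcal/mol reaction energy in electronic energy between the minima at the two ends of the path at M06-2X/def2-TZVP//B3LYP-D3(BJ)/def2-SVP in the gas phase. The remaining one has a 74.7 kcal/mol reaction energy in electronic energy between the minima at the two ends of the path at ωB97M-V/def2-TZVP//B3LYP-D3(BJ)/def2-SVP in the gas phase.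

What does the dispersion term do to the barrier? Here, at B3LYP-D3(BJ)/def2-SVP, in electronic energy, the D3(BJ) dispersion term moves the barrier, counted from the minimum at the reactant end of the path, by 0.6 kcal/mol, which counts as about the same.

How large are the shifts against the geometry's own level? For the one, going from B3LYP-D3(BJ)/def2-SVP to M06-2X/def2-TZVP//B3LYP-D3(BJ)/def2-SVP, in electronic energy in the gas phase, raises the barrier, counted from the minimum at the reactant end of the path, by 7.1 kcal/mol. For the other, going from B3LYP-D3(BJ)/def2-SVP to ωB97M-V/def2-TZVP//B3LYP-D3(BJ)/def2-SVP, in electronic energy in the gas phase, raises the barrier, counted from the minimum at the reactant end of the path, by 4.3 kcal/mol.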